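What does the transition state of this step look like, and how high does it stand: `CCC[C@:8]1(c2ccccc2)[CH2:7][C:3](=O)[O:9]1>>CCC[C:8](c1ccccc1)=[CH2:7].O=[C:3]=[O:9]`?

Start with what the forecaster could see: the structures, the bonds that change, the level and the medium, and no number of the calculation.

As drawn, from left to right, this step is a loss of carbon dioxide from a beta-lactone ([2+2] cycloreversion to an alkene).

The reactant holds a four-membered ring. In that ring C8 carries a phenyl group and a propyl group, C7 is a methylene, and C3 bears the carbonyl oxygen. C7-C3 and C8-O9 break, while C7-C8 and O9-C3 each rise to a double bond.

The forecaster reasoned that stretching C8-O9 would put positive charge on the tertiary, benzylic C8. It expected the phenyl ring to delocalise that charge and the departing oxygen to take up negative charge. It thought that C7-C3 would have no such help. The forecaster therefore expected C8-O9 to be long and largely broken at the saddle point, and it expected C7-C3 to be only moderately stretched.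

The forecaster reasoned that the overall release of energy would pull the saddle point toward the reactant. It argued that the stretching needed would keep the saddle point from being early. It concluded that the saddle point would be central. The forecaster argued that the tertiary, benzylic character of C8 would stabilise the distorted ring and pull the barrier down from that of the parent ring.

Now to the calculation. It locates a saddle point with a single imaginary frequency of 654i cm-1. Look at one breaking bond: the optimised structures have C7-C3 measuring 1.52 Å at the reactant end of the path, then C7-C3 measuring 1.69 Å at the transition state. The forecast of 2.00 Å for C7-C3 is 0.31 Å longer than the calculated value. Then the other breaking bond: the same two points have C8-O9 measuring 1.49 Å at the reactant end of the path, then C8-O9 measuring 2.29 Å at the transition state. The forecast of 2.20 Å for C8-O9 is 0.09 Å shorter than the calculated value and counts as a hit. Next comes the motion that carries the molecule across the saddle point: of the stretching of the two breaking bonds in the imaginary mode, C7-C3 makes up 67%, and of the stretching of the two breaking bonds in the imaginary mode, C8-O9 makes up 33%.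

How far have the bonds come? The charges are IAO charges and the bond orders are of Wiberg's kind, in the IAO basis, at B3LYP-D3(BJ)/def2-SVP. The saddle point carries a C7-C3 bond order of 0.67 at the transition state and a C8-O9 bond order of 0.13. Beside them stand a C7-C8 bond order of 1.17 and an O9-C3 bond order of 1.49. C7-C3 has made 29% of its change in bond order, and C8-O9 has made 84% of its change in bond order. The two breaking bonds have made 57% of their change in bond order on average. The blind forecast that the transition state would be central holds: the saddle point is central. As for the course of events, the path has a single stage, and along the path C8-O9 changes before C7-C3.

That leaves the energy. Barriers are counted from the reactant at its lowest located minimum; unless something else is named they are given in electronic energy, in the gas phase, at ωB97M-V/def2-TZVP//B3LYP-D3(BJ)/def2-SVP. Across the whole step the calculation arrives at a reaction energy of -6.4 kcal/mol in electronic energy between the separate, relaxed molecules of the two sides at ωB97M-V/def2-TZVP//B3LYP-D3(BJ)/def2-SVP in the gas phase. How high is the saddle point? With the saddle point and the minima on both sides kept as optimised at B3LYP-D3(BJ)/def2-SVP, the barrier in electronic energy above the reactant at its lowest located minimum in the gas phase comes to 31.4 kcal/mol at B3LYP-D3(BJ)/def2-SVP, 31.0 kcal/mol at B3LYP/6-31G(d), 37.9 kcal/mol at M06-2X/def2-TZVP, 36.2 kcal/mol at ωB97X-D/def2-TZVP and 38.0 kcal/mol at ωB97M-V/def2-TZVP. The blind forecast of 36.0 kcal/mol for the barrier in electronic energy above the reactant at its lowest located minimum at ωB97M-V/def2-TZVP//B3LYP-D3(BJ)/def2-SVP in the gas phase lies 2.0 kcal/mol under the calculated value and counts as a hit.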